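In `CCC/[C:5](C)=[S+:7]/[O-:6].C[C:4]#[C:9]CC#N>>CCC[C@@:5]1(C)[S:7][O:6][C:9](CC#N)=[C:4]1C` two bonds form, C5-C4 and O6-C9, and each joins one end of the three-atom unit C5, S7, O6 of the first reactant to one carbon of the triple bond of the second reactant. In the same step C5-S7 drops to a single bond, and C4-C9 drops from a triple bond to a double bond. The first reactant is an open-chain sulfur oxide: C5 is doubly bonded to S7, and S7, with a formal positive charge, carries O6, with a formal negative charge. C5 bears a methyl group and a propyl group, and S7 and O6 carry no other substituent. The second reactant is an internal alkyne with a nitrile at the end of its side chain. C4 bears a methyl group, and C9 bears a cyanomethyl group, in which one methylene links the triple bond to the cyano group. The product contains a new ring of five atoms, with S7 and O6 as neighbours in it. In this ring C5 is a stereocentre as drawn, and the formal charges on S7 and O6 are gone.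

Of this reaction's class 30 reactions are computed by us and summarised on a card (the numbers of one class's reactions, counted together); each is, as drawn, a 1,3-dipolar cycloaddition of a sulfine (a thiocarbonyl oxide) to an alkyne; these reactions all pair a thiocarbonyl S-oxide with ethyne or a disubstituted alkyne. All energies here are electronic, at ωB97M-V/def2-TZVP//B3LYP-D3(BJ)/def2-SVP in the gas phase, and a barrier is measured from the separated molecules. On the card the middle eight tenths of the barriers run from 15.3 kcal/mol to 24.7 kcal/mol, around a median of 21.7 kcal/mol. The card's test on itself: each member is left out in turn and given the median of the others; the mean absolute error is 3.0 kcal/mol, and 40% of the estimates lie within two kcal/mol. For this reaction, left out of the count, the card says 21.7 kcal/mol. This reaction's own calculation finds a barrier of 24.1 kcal/mol. Held against the range that eight in ten of the card's barriers fill, this barrier lies inside it. Estimate and calculation lie 2.4 kcal/mol apart, the estimate too low; on the mean the card errs by 3.0 kcal/mol, so this miss is the smaller. At the saddle point, for C5-C4 eight of ten of the card's reactions have 2.17 Å to 2.44 Å, the card estimates 2.29 Å, and the calculation gives 2.29 Å; for O6-C9 eight of ten of the card's reactions have 1.89 Å to 2.25 Å, the card estimates 2.16 Å, and the calculation gives 2.10 Å.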